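Groups first, for my own later use. In `COC(=O)[N-:9]/[N+:7](C)=[N:5]/C`, N9 carries the methoxycarbonyl group and the formal negative charge. N7, the middle nitrogen, carries a methyl group and the formal positive charge. N5 carries the other methyl group and is drawn double-bonded to N7, and N7-N9 is drawn as a single bond. In `CC(=O)O[CH:4]=[CH2:6]`, C4 carries the acetoxy group through its oxygen, and C6 is a plain methylene end, drawn double-bonded to C4.

The whole step as drawn: `COC(=O)[N-:9]/[N+:7](C)=[N:5]/C.CC(=O)O[CH:4]=[CH2:6]>>COC(=O)[N:9]1[N:7](C)[N:5](C)[C@@H:4](OC(C)=O)[CH2:6]1`.

Reading it forward: one partner is a chain of three nitrogens with N5 and N9 at its ends, and the other offers two carbons. Each end of the chain takes one carbon. N5 goes to C4, the carbon with the acetoxy group, and N9 goes to C6, the methylene end. So N5-C4 forms and N9-C6 forms in the same step. N5-N7 drops to a single bond, and C4-C6 drops to a single bond. The pairing to keep straight: the end with the methyl group meets the carbon with the acetoxy group, and the end with the methoxycarbonyl group meets the methylene.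

The product `COC(=O)[N:9]1[CH2:6][C@H:4](OC(C)=O)[N:5](C)[N:7]1C` is a saturated ring of five atoms, three nitrogens in a row and two carbons, and it bears no formal charges. Each nitrogen keeps its group: the methoxycarbonyl group on N9, a methyl group on N7 and on N5. C4 is now a stereocentre, with the acetoxy group and one hydrogen, drawn with a single configuration. C6 is a ring methylene between C4 and N9.

At the transition state the reacting atoms form a ring of five atoms, and the arrangement is exo. How high is this saddle point?

No structure was relaxed in a solvent: each number there rests on single points at the gas-phase geometries and is set against the gas phase; energies are electronic, at B3LYP-D3(BJ)/def2-SVP, the barrier counted from the complex of the two partners; 0.5 kcal/mol or less counts as about the same. For this ring closure the calculation gives a barrier of 14.1 kcal/mol in the gas phase. For acetonitrile, the conductor-like model raises the barrier by 1.3 kcal/mol; SMD raises it by 1.0 kcal/mol. For toluene, the conductor-like model raises the barrier by 0.7 kcal/mol; SMD raises it by 0.1 kcal/mol: the second counts as about the same as in the gas phase. In the conductor-like model the barrier comes out 0.6 kcal/mol higher in acetonitrile than in toluene.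

Charges are IAO charges. The labelled atoms are N9, N7 and N5 of the nitrogen chain and C4 and C6 of the two carbons; at them N5-C4 and N9-C6 form, N5-N7 and C4-C6 drop to single bonds, and N7-N9 is drawn single on both sides. Signs aside, the labelled atoms bear 0.29 e less charge at the transition state than at the reactant end of the path. In every 100 steps computed alike whose labelled atoms bear over 0.10 e less charge, signs aside, at the transition state, acetonitrile in the conductor-like model lowers the barrier in 31, raises it in 34 and leaves it about the same in 35: this step belongs to the 34 with the higher barrier; in SMD acetonitrile raises this step's barrier.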